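Question: what does "the barrier" mean for the ring closure between `C#[N+][NH-]` and `C/C=C\C#N`, and how does its value depend on the kind of energy and on the starting point of the count?

Read the structures as drawn. In `[CH:6]#[N+:4][NH-:5]` the carbon C6 carries one hydrogen, the central N4 has the formal positive charge, and N5 has a hydrogen and the formal negative charge. In `C/[CH:7]=[CH:3]\C#N` the carbon C7 bears a methyl group and C3 bears a cyano group, both on the same side of the double bond. Two new bonds form, C6-C7 and N5-C3, and they close the ring of `C[C@H:7]1[CH:6]=[N:4][NH:5][C@H:3]1C#N`. At the transition state the reacting atoms make up a ring of five atoms.

The forecaster reasoned that the cyano group on C3 would speed the addition compared with a plain alkene. It reasoned that the methyl group on C7 would make the climb somewhat harder again. The forecaster judged the three-atom partner to be energy-rich and reactive, so that the climb should be an easy one. For the reaction energy, the forecaster argued that two pi bonds would be exchanged for two sigma bonds in a stable ring, so that the release should be very large.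

A convention comes before any number: barriers are counted from the separated molecules; unless something else is named they are given in electronic energy, in the gas phase, at ωB97M-V/def2-TZVP//B3LYP-D3(BJ)/def2-SVP. The saddle point then stands for a barrier of 6.3 kcal/mol in electronic energy above the separated molecules at ωB97M-V/def2-TZVP//B3LYP-D3(BJ)/def2-SVP in the gas phase. On this quantity, the blind forecast of 11.0 kcal/mol for the barrier in electronic energy above the separated molecules at ωB97M-V/def2-TZVP//B3LYP-D3(BJ)/def2-SVP in the gas phase came out 4.7 kcal/mol too high. The product side is fixed by a reaction energy in electronic energy between the separate, relaxed molecules of the two sides at ωB97M-V/def2-TZVP//B3LYP-D3(BJ)/def2-SVP in the gas phase that comes to -62.7 kcal/mol. The blind forecast of -56.0 kcal/mol for the reaction energy in electronic energy between the separate, relaxed molecules of the two sides at ωB97M-V/def2-TZVP//B3LYP-D3(BJ)/def2-SVP in the gas phase came out 6.7 kcal/mol too high.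

Now the kind of energy, one step at a time. For the vibrational ground level, going from electronic energy to electronic energy with zero-point energy at B3LYP-D3(BJ)/def2-SVP in the gas phase raises the barrier, counted from the separated molecules, by 1.5 kcal/mol. The enthalpy of activation is the difference in heat content between saddle point and starting point, thermal terms of motion included. With that term, going from electronic energy to enthalpy at B3LYP-D3(BJ)/def2-SVP in the gas phase moves the barrier, counted from the separated molecules, by 0.8 kcal/mol, which counts as about the same. For the free energy, going from electronic energy to free energy (harmonic, 1 atm) at B3LYP-D3(BJ)/def2-SVP in the gas phase raises the barrier, counted from the separated molecules, by 13.1 kcal/mol. With the other treatment of the low modes, going from electronic energy to free energy (low modes after Grimme, 1 atm) at B3LYP-D3(BJ)/def2-SVP in the gas phase raises the barrier, counted from the separated molecules, by 13.3 kcal/mol. Changing the standard state leaves a barrier of 17.5 kcal/mol in free energy (harmonic, 1 M) above the separated molecules at ωB97M-V/def2-TZVP//B3LYP-D3(BJ)/def2-SVP in the gas phase.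

Finally the starting point. The two partners can form a complex, and the same saddle point then corresponds to a barrier of 11.7 kcal/mol in electronic energy above the complex of the two partners at ωB97M-V/def2-TZVP//B3LYP-D3(BJ)/def2-SVP in the gas phase. In free energy this zero yields a barrier of 15.0 kcal/mol in free energy (harmonic, 1 M) above the complex of the two partners at ωB97M-V/def2-TZVP//B3LYP-D3(BJ)/def2-SVP in the gas phase. At the level of the geometry, counted from the complex of the two partners the barrier in electronic energy at B3LYP-D3(BJ)/def2-SVP in the gas phase is 8.0 kcal/mol higher than counted from the separated molecules. One caution: in a basis of this size each partner borrows the other's basis functions once the two are close, which lowers the complex and the transition state by a few kcal/mol against the separated molecules (basis-set superposition).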